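Take the groups beside the metal first, and your question, how tall this climb is, comes after. The step runs like this: `[Pd:1]([Cl:5])(<-[C:6]1N(c2c(C(C)C)cccc2C(C)C)C=CN1c1c(C(C)C)cccc1C(C)C)[CH2:2][CH2:4]c1ccccc1S(=O)(/C=C\c1c(cccn1)F)=O>>[PdH:1]<-1(<-[C:6]2N(C=CN2c2c(cccc2C(C)C)C(C)C)c2c(cccc2C(C)C)C(C)C)([Cl:5])<-[CH:4](c2c(cccc2)S(=O)(=O)/C=C\c2c(cccn2)F)=[CH2:2]1`. In the starting complex Pd1 bears a bis(diisopropylphenyl) imidazolylidene carbene and chloride. The third group on Pd1 is an alkyl chain, with C2 attached to the metal and C4 next along; C4 carries a benzene ring whose neighbouring position bears a sulfonyl group, and beyond that come an alkene and a fluoropyridine ring. At the start H4 and C4 are held by Pd1 in an agostic contact, which the drawing omits. An arrow marks a ligand atom that lends electrons to the metal, and arrows from neighbouring carbons stand together for one side-on hold. The drawing shows a beta-hydride elimination at palladium. By the drawing, Pd1-H4 forms, and C4-H4 breaks; C4 joins Pd1 as part of the bound alkene. The source of energies and structures is OrbMol v2, which is a neural network potential. At the start C2 stands across Pd1 from C6, at the end the former H4 from Cl5, and no rearranged form was computed.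

A blind forecaster saw the drawing, the type of step and a note on the start, and no number. It reasoned that the start already lay far along the path, with C4-H4 stretched and an open site waiting on the metal, leaving a short slide of H4 through a compact ring and a small climb. It judged C2 opposite the carbene a poor arrangement of two strong donors, one that would weaken Pd1-C2 and help the change to a side-on alkene. It saw H4 ending opposite the weak chloride, which would support the new metal-hydride bond, and gave the diisopropylphenyl wings little say in so tight a motion. The aryl on C4 would help the forming double bond a little, it thought, while the sulfonyl group crowded the metal and the electron-poor ring made the alkene a weak donor. Hydride alkene complexes usually lie slightly above their agostic isomers, and it therefore called the step mildly uphill. With a small barrier and a near-balanced step, it placed the saddle central to slightly late, with Pd1-H4 nearly formed and C4-H4 well stretched.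

C4-H4 is 1.23 Å in the first minimum and 1.61 Å at the transition state; on C4-H4 at the transition state the forecaster offered 1.50 Å, which is 0.11 Å too short. Pd1-H4 is 1.56 Å in the transition state and 1.52 Å in the second minimum; the forecast of 1.60 Å for Pd1-H4 in the transition structure lay 0.04 Å too long. In the first minimum Pd1-C4 is 2.29 Å, at the saddle point 2.24 Å. At the saddle point Pd1-C2 reads 2.11 Å; it is 2.01 Å in the first minimum and 2.27 Å in the second minimum. In the first minimum C2-C4 is 1.48 Å, at the saddle point 1.41 Å, in the second minimum 1.36 Å. Pd1-Cl5 passes from 2.32 Å through 2.37 Å at the saddle point to 2.43 Å. Pd1-C6 moves from 2.12 Å through 2.07 Å in the transition state to 2.01 Å. OrbMol v2 aims to copy ωB97M-V/def2-TZVPD, and a small network taught at this level on like steps corrected its electronic energies. Now for your question. Numbers mean gas-phase electronic energy, measured from the starting minimum, except where stated. The computation returns a barrier that comes to 1.5 kcal/mol in electronic energy. A single starting conformer underlies the barrier. The forecast of 5.0 kcal/mol for the barrier in electronic energy ended up 3.5 kcal/mol too high. The step ends 4.3 kcal/mol below its start in electronic energy; the guess of 3.0 kcal/mol for end minus start in electronic energy lay 7.3 kcal/mol too high. One barrier of the step, forward or back, is near the error of the method. The step then has an activation barrier of 1.2 kcal/mol in free energy (298 K, one atmosphere, low modes treated after Grimme). The free energy of the step at 298 K comes to -4.0 kcal/mol. The correction enters the electronic energy only, and the thermal terms are the potential's own. Zero-point energy is missing from the electronic energies, while a hydrogen moves in this step. Just this step of the cycle was calculated.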